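Let us write the step on the board: `CC(C)(C)c1ccc2[c:9]([C:6](=[O:1])[O-:2])[n:4][o:5][c:7]2c1>>CC(C)(C)c1ccc([C:9]#[N:4])[c:7]([O-:5])c1.[C:6](=[O:1])=[O:2]`. The first thing the forecaster thought was that the electron pair left on C9 would be pushed into the carbon-nitrogen linkage as C6 departs, and that O5 would keep its electron pair when N4-O5 opens.

As drawn, from left to right, this step is a Kemp decarboxylation, in which a 1,2-benzisoxazole-3-carboxylate loses carbon dioxide in one step as the N-O bond breaks.

We read the drawing slowly. On the left, a five-membered ring is fused to a benzene ring that also carries a tert-butyl group. C6 bears O1 and O2 and stands on C9; C9 is joined to N4, N4 to O5, and O5 to C7. The two bonds that must break are C6-C9 and N4-O5. On the right, C9 and N4 are joined by a triple bond in the cyano group, O5 stays on C7 with the negative charge, and C6 has left with O1 and O2 as carbon dioxide, with O2-C6 now a double bond.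

Now we follow the forecaster a little further. The forecaster reasoned that carbon dioxide would be an excellent neutral fragment to lose. It thought the nitrogen-oxygen bond weak by nature. It judged that the fused benzene ring would stabilise the new aryl oxide. The forecaster concluded that all these groups favoured the process, and it inferred a definite figure for the barrier from them. It expected an early transition state, since the reaction should be strongly exothermic and the two products should form with little reorganisation. The forecaster pictured the carbon-carbon bond as clearly stretched at that point. It expected the nitrogen-oxygen bond to be only somewhat lengthened, with cyano and phenolate character still to develop.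

Now we turn to the energies. What follows is electronic energy at PBE0-D3(BJ)/def2-TZVP on geometries from B3LYP-D3(BJ)/ma-def2-SVP (with p functions on hydrogen) in a conductor-like polarizable continuum model of acetonitrile wherever nothing else is named, with each barrier counted from the minimum at the reactant end of the path; the geometries were optimised in that medium too. For the step as a whole, we arrive at a reaction energy in electronic energy between the minima at the two ends of the path at PBE0-D3(BJ)/def2-TZVP//B3LYP-D3(BJ)/ma-def2-SVP (with p functions on hydrogen) in a conductor-like polarizable continuum model of acetonitrile that comes to -18.8 kcal/mol. The climb between the two ends comes out as a barrier of 25.4 kcal/mol in electronic energy above the minimum at the reactant end of the path at PBE0-D3(BJ)/def2-TZVP//B3LYP-D3(BJ)/ma-def2-SVP (with p functions on hydrogen) in a conductor-like polarizable continuum model of acetonitrile. The blind forecast of 20.0 kcal/mol for the barrier in electronic energy above the minimum at the reactant end of the path at PBE0-D3(BJ)/def2-TZVP//B3LYP-D3(BJ)/ma-def2-SVP (with p functions on hydrogen) in a conductor-like polarizable continuum model of acetonitrile came out 5.4 kcal/mol too low.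

We go to the geometry next. For C6-C9, the calculation has a C6-C9 distance of 1.53 Å at the reactant end of the path and a C6-C9 distance of 1.80 Å at the transition state. The forecast of 2.05 Å for C6-C9 came out 0.25 Å too long. On the board beside it we write N4-O5, where the optimised structures have an N4-O5 distance of 1.40 Å at the reactant end of the path and an N4-O5 distance of 2.14 Å at the transition state. The forecast of 1.65 Å for N4-O5 came out 0.49 Å too short.

How far has each bond come? The bond orders are of Wiberg's kind, in the IAO basis and the charges are IAO charges, at B3LYP-D3(BJ)/ma-def2-SVP (with p functions on hydrogen). The two breaking bonds stand at a bond order of 0.50 for C6-C9 at the transition state and a bond order of 0.35 for N4-O5. Their neighbours in the ring carry a bond order of 2.13 for C9-N4 and a bond order of 1.35 for O5-C7. Around the departing carbon we find a bond order of 1.66 for O2-C6 and a bond order of 1.66 for C6-O1. The oxygen that ends up on the benzene ring, O5, carries -0.21 e on O5 at the reactant end of the path and -0.53 e on O5 at the transition state.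

The motion across the saddle point is our next stop, a mode with a single imaginary frequency of 402i cm-1. Of the stretching of the two breaking bonds in the imaginary mode, C6-C9 makes up 48%. For the whole path, along the path the bonds change in one stage, with a synchronicity of 0.80 at the transition state. C6-C9 has made 46% of its change in bond order at the transition state. N4-O5 has made 68% of its change in bond order. On average the two breaking bonds stand at 57% of their change in bond order. The blind forecast that the transition state would be early does not hold: the saddle point is central.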